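In `F/[CH:9]=[CH:7]/[CH:5]=[CH2:6]` a fluorine stands on C9, and the other terminus, C6, is a methylene end. Between them lie C7 and C5, joined by a single bond as drawn. In `Fc1c(F)c(F)c(C[CH:2]=[O:3])c(F)c1F` the carbonyl carbon C2 bears a hydrogen and a methylene group that leads to a pentafluorophenyl ring, and O3 stands on C2 with a double bond. The chain C6, C5, C7, C9 and the pair C2, O3 can close a ring of six atoms, and this can happen in two ways. In the meta pairing, drawn as `F/[CH:9]=[CH:7]/[CH:5]=[CH2:6].Fc1c(F)c(F)c(C[CH:2]=[O:3])c(F)c1F>>Fc1c(F)c(F)c(C[C@H:2]2[CH2:6][CH:5]=[CH:7][C@@H:9](F)[O:3]2)c(F)c1F`, C6-C2 and C9-O3 form, and the fluorine-bearing carbon ends up next to the ring oxygen. In the ortho pairing, drawn as `F/[CH:9]=[CH:7]/[CH:5]=[CH2:6].Fc1c(F)c(F)c(C[CH:2]=[O:3])c(F)c1F>>Fc1c(F)c(F)c(C[C@H:2]2[C@H:9](F)[CH:7]=[CH:5][CH2:6][O:3]2)c(F)c1F`, C9-C2 and C6-O3 form, and the fluorine-bearing carbon ends up next to the carbon that carries the benzyl group. In both pairings C2-O3 drops to a single bond, C5-C7 rises to a double bond, and C6-C5 and C7-C9 drop to a single bond. Each pairing comes as an endo and an exo path, and the four paths are endo meta, exo meta, endo ortho and exo ortho. The endo meta path leads to `Fc1c(F)c(F)c(C[C@H:2]2[CH2:6][CH:5]=[CH:7][C@@H:9](F)[O:3]2)c(F)c1F` and the exo meta path to `Fc1c(F)c(F)c(C[C@@H:2]2[CH2:6][CH:5]=[CH:7][C@@H:9](F)[O:3]2)c(F)c1F`; these two differ in the configuration at C2. The endo ortho path leads to `Fc1c(F)c(F)c(C[C@H:2]2[O:3][CH2:6][CH:5]=[CH:7][C@H:9]2F)c(F)c1F` and the exo ortho path to `Fc1c(F)c(F)c(C[C@@H:2]2[O:3][CH2:6][CH:5]=[CH:7][C@H:9]2F)c(F)c1F`, a pair that differs at C2 as well.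

The forecaster reasoned that C2 would be the electron-poor centre of the carbonyl group. The forecaster reasoned that the fluorine would push electron density through its lone pairs to C6, while it expected that C9 itself would stay comparatively poor. The forecaster argued that the strongest bonding interaction should therefore join C2 and C6, and it expected that both ortho barriers would lie above both meta ones. The forecaster reasoned that a fluorinated arene would make attractive contact with the diene in the endo arrangement, and it expected that endo would lie below exo within each pairing. The setting, unless another is named: electronic energy, ωB97M-V/def2-TZVP//B3LYP-D3(BJ)/def2-SVP, the gas phase, with a barrier measured from the separated molecules. On the order of the four barriers, the blind forecast that the barriers would rise in the order the endo meta path, the exo meta path, the endo ortho path and the exo ortho path holds: in rising order of the barrier in electronic energy above the separated molecules at ωB97M-V/def2-TZVP//B3LYP-D3(BJ)/def2-SVP in the gas phase: the endo meta path, 20.5 kcal/mol; the exo meta path, 22.0 kcal/mol; the endo ortho path, 24.9 kcal/mol; the exo ortho path, 27.3 kcal/mol.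

The two new bonds at each saddle point come next. For the meta pairing the calculation has C6-C2 at 2.04 Å and C9-O3 at 2.06 Å at the transition state of the endo meta path, and beside it C6-C2 at 2.05 Å and C9-O3 at 2.05 Å at the transition state of the exo meta path. The optimised ortho structures show C9-C2 at 2.04 Å and C6-O3 at 2.02 Å at the transition state of the endo ortho path, then C9-C2 at 2.10 Å and C6-O3 at 2.00 Å at the transition state of the exo ortho path. Within the meta pairing, the endo meta path is favoured over the exo meta path, of the paths computed: the barrier in electronic energy above the separated molecules at ωB97M-V/def2-TZVP//B3LYP-D3(BJ)/def2-SVP in the gas phase of the exo meta path lies 1.5 kcal/mol above that of the endo meta path. Across the two endo paths, the barrier in electronic energy above the separated molecules at ωB97M-V/def2-TZVP//B3LYP-D3(BJ)/def2-SVP in the gas phase of the endo ortho path lies 4.4 kcal/mol above that of the endo meta path.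

Charges are IAO charges and bond orders are Wiberg bond orders in the IAO basis, at B3LYP-D3(BJ)/def2-SVP. How far has each transition state come along its path? The transition state of the endo meta path is early, and the transition state of the exo meta path is early. The transition state of the endo ortho path is central, and the transition state of the exo ortho path is central. Within the meta pairing the two new bonds can be set side by side: at the transition state of the endo meta path, C9-O3 is less advanced than C6-C2, and at the transition state of the exo meta path, C6-C2 is further along than C9-O3.

For the four products, in rising order of the reaction energy in electronic energy between the separate, relaxed molecules of the two sides at ωB97M-V/def2-TZVP//B3LYP-D3(BJ)/def2-SVP in the gas phase: the exo meta path, -37.6 kcal/mol; the endo meta path, -36.5 kcal/mol; the exo ortho path, -29.0 kcal/mol; the endo ortho path, -27.9 kcal/mol. Does the reaction energy go along with the barrier here? Among the four paths, in four of the six pairs that differ in both, the lower barrier in electronic energy above the separated molecules at ωB97M-V/def2-TZVP//B3LYP-D3(BJ)/def2-SVP in the gas phase goes with the lower reaction energy between the separate, relaxed molecules of the two sides, in the other two with the higher: the two do not go one way together. Next come the charges at the transition states, beginning with the diene termini. The endo meta saddle point carries -0.30 e on C6 at the transition state of the endo meta path and 0.30 e on C9. The endo ortho saddle point carries 0.13 e on C9 at the transition state of the endo ortho path and -0.13 e on C6. On the carbonyl carbon the endo meta path has 0.17 e on C2 at the transition state of the endo meta path, and the endo ortho path has 0.16 e on C2 at the transition state of the endo ortho path. The carbonyl oxygen comes next: in rising order of the charge on O3 at the transition state: the endo meta path, -0.47 e, and the exo meta path, -0.46 e, about the same; the endo ortho path, -0.43 e, and the exo ortho path, -0.42 e, about the same. Does the charge on O3 at the transition state go along with the barrier here? Among the four paths, in every pair that differs in both, the lower barrier in electronic energy above the separated molecules at ωB97M-V/def2-TZVP//B3LYP-D3(BJ)/def2-SVP in the gas phase goes with the more negative charge on O3 at the transition state; in two further pairs the barrier differs though that charge does not.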